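Which bonds have to be made and broken in `COC(=O)[N-:7]/[N+:5](C)=[N:1]/C.C1C[CH:9]=[CH:3]O1>>COC(=O)[N:7]1[N:5](C)[N:1](C)[C@H:3]2OCC[C@@H:9]12`, and what stands on each side of the step?

As drawn, from left to right, this step is a 1,3-dipolar cycloaddition of an azimine to an alkene.

Two bonds have to be made, N1-C3 and N7-C9, and no bond breaks. N1-N5 drops to a single bond, and C3-C9 drops to a single bond.

The left side holds two molecules. The azimine `C/[N:1]=[N+:5](\C)[N-:7]C(=O)OC` is an open chain of three nitrogen atoms, N1, N5 and N7. N5 carries the formal positive charge and N7 the formal negative charge. N1 bears a methyl group, N5 a second methyl group, and N7 a methoxycarbonyl group. The alkene `[CH:9]1=[CH:3]OCC1` is a five-membered ring with one oxygen atom. Its double bond is C3-C9. C3 is bonded to the ring oxygen, and C9 to a ring methylene group.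

The right side holds one molecule, the product `COC(=O)[N:7]1[C@@H:9]2CCO[C@@H:3]2[N:1](C)[N:5]1C`, which has no formal charges. N1-C3 and N7-C9 close a new ring. This new ring is five-membered and holds three nitrogen atoms and two carbon atoms. It shares C3-C9 with the oxygen ring. C3 and C9 are drawn as stereocentres in the product, each with one hydrogen.

Throughout this class two molecules become one; energies, geometries and harmonic frequencies alike come from B3LYP-D3(BJ)/def2-SVP, gas phase; both reaction energies are taken between the separate, relaxed molecules of the two sides, the reactant side's energy being taken off the product side's. For this step the calculation gives a reaction energy of -49.0 kcal/mol in electronic energy and of -44.6 kcal/mol with zero-point energy: its correction is +4.4 kcal/mol. Every vibration keeps some energy even at absolute zero, its zero-point energy; two molecules end as one, so free motion has turned into further vibrations, and the product side holds more zero-point energy. Across all classes, over 22,029 computed steps in which two molecules become one (none larger than 28 non-hydrogen atoms), around a median of +4.5 kcal/mol, four in five of the corrections lie from +3.4 kcal/mol to +5.6 kcal/mol; for a similar step of a class not counted here: add 4.5 kcal/mol to its electronic reaction energy; margin 1.1 kcal/mol. That margin comes from the classes counted, most of them cycloadditions, and holds less often outside them. Counting this class alone, 232 steps give a median correction of +4.6 kcal/mol, four in five between +4.2 kcal/mol and +5.1 kcal/mol; this step's own correction lies inside that range. For a further step of the class: add 4.6 kcal/mol to its electronic reaction energy to obtain the one with zero-point energy; margin 0.5 kcal/mol (how far that range reaches from its median); such a margin covers the correction alone and says nothing of how accurate either reaction energy is. The coarser rule, worked on this step, gives -44.5 kcal/mol where the calculation has -44.6 kcal/mol: 0.1 kcal/mol apart, inside the coarser rule's margin of 1.1 kcal/mol. The class's rule yields -49.0 kcal/mol plus 4.6 kcal/mol, that is -44.4 kcal/mol, and leaves 0.2 kcal/mol to the computed -44.6 kcal/mol: inside the class's margin of 0.5 kcal/mol; here the coarser rule comes nearer.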